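`[RhH:5]<-1(<-[CH2:1]=[CH:3]1CN1C(=O)[C@H]([C@@H](c2cc3c(cc2)OCCO3)O)CCC1)(<-[P](c1ccccc1)(C)C)(<-[C-:4]#[O+])<-[C-]#[O+]`

Next to Rh5 I see the hydride H5 and the alkene carbons C1 and C3, held side-on. I draw the step. `[RhH:5]<-1(<-[CH2:1]=[CH:3]1CN1C(=O)[C@H]([C@@H](c2cc3c(cc2)OCCO3)O)CCC1)(<-[P](c1ccccc1)(C)C)(<-[C-:4]#[O+])<-[C-]#[O+]>>[Rh:5](<-[P](c1ccccc1)(C)C)([C@@H:3](CN1CCC[C@@H]([C@@H](c2cc3OCCOc3cc2)O)C1=O)[CH3:1])(<-[C-]#[O+])<-[C-:4]#[O+]` C1 is the terminal carbon. C3 carries a methylene arm to an amide nitrogen. That nitrogen sits in a six-membered ring with its carbonyl. The ring carbon beside that carbonyl holds a side carbon with a hydroxyl group and a benzene ring. That benzene ring is fused to a six-membered ring with two oxygens. The drawing shows an insertion of an alkene into a rhodium-hydrogen bond that gives the branched alkyl. The ligands on Rh5 at the start include dimethylphenylphosphine and two carbon monoxide ligands. The origin of both energies and geometries is a neural network potential named OrbMol v2. As drawn, C1-H5 forms, and Rh5-H5 and Rh5-C1 break. The alkene starts turned across the bond from Rh5 to H5 and must line up on the way. One arrangement of the ligands was computed.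

The forecaster saw the drawing, the type of step and a note on the start, and no number, and read a saturated metal centre. It held that the alkene had to turn about its axis to the metal before H5 could reach it, at some cost, as the carbonyls compete for back-donation and the alkene loses part of its share while it aligns. It sent H5 to the terminal carbon C1 and left C3 on rhodium, and judged that the amide arm beside the metal, along with the phosphine, added a little to the climb, though this phosphine was not large. Hydride migration on rhodium struck it as easy, and it settled on a low barrier that included the turn. It pictured an early to central saddle point, a tight ring of Rh5, H5, C1 and C3, with the bond from Rh5 to H5 only a little stretched and the distance from H5 to C1 still long. The product it saw as an electron-poor alkyl that gained a carbon-hydrogen bond and a metal-carbon bond but lost the alkene's donation; a weak contact from a carbon-hydrogen bond or the amide oxygen might win some of that back, and it called the step mildly uphill.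

Now the calculation. OrbMol v2 imitates ωB97M-V/def2-TZVPD, and a small network taught at this level on similar steps corrected its electronic energies. Zero-point energy is left out of the electronic energies, while a hydrogen moves in this step. Gas-phase electronic energy is meant, measured from the first minimum. I read the path first: the step takes a climb of 14.5 kcal/mol to the saddle point. The barrier belongs to a single starting conformer. The guess for the barrier, 13.0 kcal/mol, turned out 1.5 kcal/mol too low. I turn to the end of the path. Counted from the start, the final form is 7.7 kcal/mol lower. The guess for end minus start, 4.0 kcal/mol, was 11.7 kcal/mol too high. I also read off a barrier of 22.2 kcal/mol for the way back.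

Now the shape at the top. I start with the carbons. C3-C1 passes from 1.39 Å through 1.42 Å in the transition structure to 1.53 Å. At the saddle point Rh5-C3 stands at 2.14 Å. Rh5-C1 stands at 2.25 Å in the transition state. I check a carbonyl on the metal. Rh5-C4 goes from 1.93 Å in the reactant form to 1.97 Å in the transition structure. I look at the ring of atoms. The angle C3-Rh5-H5 measures 78° in the transition structure. The angle Rh5-H5-C1 is 88° at the saddle. Where does H5 go? In the reactant form Rh5-H5 is 1.57 Å, at the transition state 1.63 Å. The guess for Rh5-H5 at the saddle point, 1.64 Å, proved 0.01 Å too long. C1-H5 runs from 1.61 Å at the saddle point to 1.09 Å in the product form. For C1-H5 at the saddle the forecast was 1.70 Å, 0.09 Å too long.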